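Question: for the step `COC(=O)[CH:5](C(=O)OC)[CH2:2][O:6][CH:4]=[O:1]>>COC(=O)[C:5](C(=O)OC)=[CH2:2].[O:6]=[CH:4][OH:1]`, how high does the barrier come out at each level of theory applied to one set of geometries, and how far does each value lie from the value at the level of the geometry itself?

The ring of atoms in which the bonds change has six members at the saddle point: H5, C5, C2, O6, C4 and O1. The drawn reactant shows where they come from. C5 bears two methyl ester groups, the hydrogen H5 and the methylene carbon C2. C2 carries O6, and O6 is bonded to C4, which bears one hydrogen and the doubly bonded O1. On the right of the arrow, the former H5 sits on O1. So the H5-O1 bond forms, while H5-C5 and C2-O6 break. C5-C2 rises to a double bond, O6-C4 rises to a double bond, and C4-O1 drops to a single bond. The products are the alkene `C=C(C(=O)OC)C(=O)OC` and the acid `O=CO`.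

As drawn, from left to right, this step is an ester pyrolysis (syn elimination of an acid from a carboxylic or carbonic ester).

The saddle point and the minima on both sides were optimised at B3LYP-D3(BJ)/def2-SVP in the gas phase, and every other level is a single point on those geometries. What barrier does each level give, and what reaction energy? By how much does each barrier differ from the one at the level of the geometry?

What follows is electronic energy at B3LYP-D3(BJ)/def2-SVP in the gas phase, with each barrier counted from the reactant at its lowest located minimum, wherever nothing else is named. The calculation starts from a barrier of 37.3 kcal/mol at B3LYP-D3(BJ)/def2-SVP in the gas phase, in electronic energy, above the reactant at its lowest located minimum. The single point with the second basis set comes to a barrier of 37.3 kcal/mol at B3LYP-D3(BJ)/def2-TZVP//B3LYP-D3(BJ)/def2-SVP in the gas phase, in electronic energy, above the reactant at its lowest located minimum. Two levels with another functional remain. The one that shares its basis set with the optimisation comes to a barrier of 40.1 kcal/mol at ωB97X-D/def2-SVP//B3LYP-D3(BJ)/def2-SVP in the gas phase, in electronic energy, above the reactant at its lowest located minimum. The remaining level yields a barrier of 40.6 kcal/mol at ωB97X-D/6-311+G(d,p)//B3LYP-D3(BJ)/def2-SVP in the gas phase, in electronic energy, above the reactant at its lowest located minimum.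

The other end of the path is the pair of separate products. For this end the calculation arrives at a 20.6 kcal/mol reaction energy at B3LYP-D3(BJ)/def2-SVP in the gas phase, in electronic energy, between the separate, relaxed molecules of the two sides. The second basis set yields a 14.6 kcal/mol reaction energy at B3LYP-D3(BJ)/def2-TZVP//B3LYP-D3(BJ)/def2-SVP in the gas phase, in electronic energy, between the separate, relaxed molecules of the two sides. The next level yields a 22.1 kcal/mol reaction energy at ωB97X-D/def2-SVP//B3LYP-D3(BJ)/def2-SVP in the gas phase, in electronic energy, between the separate, relaxed molecules of the two sides, and the remaining one a 17.4 kcal/mol reaction energy at ωB97X-D/6-311+G(d,p)//B3LYP-D3(BJ)/def2-SVP in the gas phase, in electronic energy, between the separate, relaxed molecules of the two sides.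

Now each barrier is set against the one at the level of the geometry, in the same sequence of levels. For the second basis set, in electronic energy in the gas phase, the change from B3LYP-D3(BJ)/def2-SVP to B3LYP-D3(BJ)/def2-TZVP//B3LYP-D3(BJ)/def2-SVP moves the barrier, counted from the reactant at its lowest located minimum, by 0.0 kcal/mol: the two values count as about the same. Next, in electronic energy in the gas phase, the change from B3LYP-D3(BJ)/def2-SVP to ωB97X-D/def2-SVP//B3LYP-D3(BJ)/def2-SVP raises the barrier, counted from the reactant at its lowest located minimum, by 2.8 kcal/mol. Finally, in electronic energy in the gas phase, the change from B3LYP-D3(BJ)/def2-SVP to ωB97X-D/6-311+G(d,p)//B3LYP-D3(BJ)/def2-SVP raises the barrier, counted from the reactant at its lowest located minimum, by 3.3 kcal/mol.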